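Which bonds have to be made and broken in `COC(=O)[CH:3]=[N+:4]=[N-:9].C/[N:6]=[CH:8]/CC(F)(F)F>>COC(=O)[C@H:3]1[N:4]=[N:9][N:6](C)[C@H:8]1CC(F)(F)F`, and what does each reacting atom carry?

As drawn, from left to right, this step is a 1,3-dipolar cycloaddition of a diazo compound to an imine.

Two bonds have to be made: C3-C8 forms between the diazo carbon and the imine carbon, and N9-N6 forms between the terminal nitrogen of the diazo group and the imine nitrogen. No bond has to be broken outright. C3-N4 drops to a single bond, and C8-N6 drops to a single bond. The diazo compound is a methyl ester: C3 carries one hydrogen and the ester group, N4 carries a formal positive charge, and N9, the end of the chain, carries a formal negative charge. In the imine, N6 carries a methyl group, and C8 carries one hydrogen and a methylene group that bears the trifluoromethyl group. The methyl group and the methylene group are drawn trans across C8-N6. C3, N4, N9, N6 and C8 make up the ring of the product, which has no formal charge on any atom. C3 and C8 are drawn as stereocentres, and each keeps its one hydrogen.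

Each barrier stands above the separated molecules; a solvent model enters by single points alone, on the geometries optimised in the gas phase; every barrier here is an electronic energy at B3LYP-D3(BJ)/def2-SVP. The barrier of this step is 20.1 kcal/mol in a conductor-like polarizable continuum model of acetonitrile, 19.1 kcal/mol in the SMD (solvation model based on density) continuum model of acetonitrile; the shift with the change of model is -1.0 kcal/mol. In the class as counted, 65 steps, the shift of the barrier has -0.9 kcal/mol as its median and -1.5 kcal/mol to -0.4 kcal/mol as the span of eight in ten; this step, itself counted, lies within that span. When a further step of the class is taken up, the estimate of the barrier in the SMD model of acetonitrile is the value in the conductor-like model of acetonitrile less 0.9 kcal/mol; the margin on that is 0.6 kcal/mol, the span's greatest distance from the median; that margin is on the change of model alone; the margin of this class is larger than half of its median shift (0.6 kcal/mol against 0.9 kcal/mol): in eight of ten counted steps the barrier shifts the same way, by -1.5 kcal/mol at one end and -0.4 kcal/mol at the other. Worked through for this step, 20.1 kcal/mol less 0.9 kcal/mol equals 19.2 kcal/mol, while the SMD model of acetonitrile gives 19.1 kcal/mol, and that leaves 0.1 kcal/mol, inside the margin; with nothing taken off the gap would be 1.0 kcal/mol.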